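`C[N:6]1C[CH:7]1[OH:9].[H]/[N:8]=[N:4]\[H]`

What has to be known before a barrier is worth asking about? Which bonds change, and that can be read off the structures.

Take N6-C7 in `C[N:6]1[CH2:3][CH:7]1[OH:9]`. It breaks in the opening step, and it is one edge of a three-membered ring whose corners are N6, C3 and C7. N6 carries a methyl group. C7 carries a hydroxyl group, O9 with H9 on it. The partner is `[H]/[N:8]=[N:4]\[H]`: two nitrogens, N8 and N4, drawn with a double bond between them and one hydrogen on each. What has to change beside the ring bond if these two molecules are to become one? In step 1 N8-H9 and N6-N4 form and O9-H9 and N6-C7 break. Read in a circle, the reacting atoms are H9, O9, C7, N6, N4 and N8, a ring of six atoms at the saddle point. The drawings show a further change on each side of that circle: C7-O9 rises to a double bond, and N4-N8 drops to a single bond.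

What molecule does that give? It gives `C[N:6]([CH2:3][CH:7]=[O:9])[NH:4][NH2:8]`. In it the three-membered ring has opened. N6 holds its methyl group, the methylene carbon C3 and now N4. C3 is bonded to C7, which is an aldehyde carbon with O9 on it. N4 is bonded to N8, and N8 holds the former H9 beside its own hydrogen.

A drawing tells which atoms are bonded on either side of a step. How far has each bond come at the saddle point? That question needs a yardstick: the charges are IAO charges and the bond orders are of Wiberg's kind, in the IAO basis, at B3LYP-D3(BJ)/def2-SVP on the data set's geometries. For the hydrogen transfer the calculation finds a bond order of 0.61 for N8-H9 at the saddle point of step 1 and a bond order of 0.28 for O9-H9. For the two bonds at N6 it shows a bond order of 0.45 for N6-N4 and a bond order of 0.76 for N6-C7. The carbon-oxygen and the nitrogen-nitrogen bond come with a bond order of 1.27 for C7-O9 and a bond order of 1.50 for N4-N8. And the distances? The optimised structure has lengths of 1.14 Å for N8-H9 and 1.96 Å for N6-N4 and 1.41 Å for O9-H9 and 1.57 Å for N6-C7.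

How high is this saddle point? An energy needs its convention and its origin beside it. A barrier counts from the side before its step, each molecule optimised on its own; all energies are electronic energies, without zero-point or thermal corrections, at B3LYP-D3/TZVP in the gas phase. Energies: the RGD1 data set's own, at B3LYP-D3/TZVP; bond orders and charges: ours, at B3LYP-D3(BJ)/def2-SVP on its geometries; the set tied each saddle point to its reaction by a trained classifier and reports no path followed from any of them at a DFT level. With that said, the first step comes out with a barrier of 17.8 kcal/mol for step 1. Its two sides are set apart by a reaction energy of -28.9 kcal/mol for step 1.

What is a label worth once it is carried into the second step? Our convention, and no finding, settles which of several like atoms carries a label into the next step; apart from that an atom keeps its label through the whole chain.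

Now read `C[N:6]([CH2:3][CH:7]=[O:9])[NH:4][NH2:8]` as the reactant of the second step. N6 is bonded to N4 and to C3, and C3 is bonded to C7. Which of these four atoms change partners? In step 2 C3-N4 and N6-C7 form and C3-C7 and N6-N4 break. The reacting atoms C3, N4, N6 and C7 form a ring of four atoms at the saddle point. In the drawings two groups swap places. The formyl group is on C3 in the reactant and on N6 in the product. The hydrazine end, N4 with N8 on it, is on N6 in the reactant and on C3 in the product.

The product is `C[N:6]([CH:7]=[O:9])[CH2:3][NH:4][NH2:8]`. N6 holds the methyl group, the formyl carbon C7 with its oxygen, and the methylene carbon C3. C3 holds N4, and N4 holds the terminal nitrogen N8.

How far has each of the four bonds come in the one structure at the top of this step? The forming pair shows a bond order of 0.13 for C3-N4 at the saddle point of step 2 and a bond order of 0.85 for N6-C7. The breaking pair shows a bond order of 0.29 for C3-C7 and a bond order of 0.75 for N6-N4. In distances, the computed geometry has lengths of 2.55 Å for C3-N4 and 1.48 Å for N6-C7 and 2.15 Å for C3-C7 and 1.61 Å for N6-N4. How high is it? The climb comes out as a barrier of 49.1 kcal/mol for step 2. Between its two sides stands a reaction energy of -38.9 kcal/mol for step 2. The back reaction has a reverse barrier of 88.1 kcal/mol for step 2.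

What has changed between the two ends of this chain of steps? From the first structure to the last, by the labels: N8-H9 and C3-N4 are there at the end and were not at the start; O9-H9 and C3-C7 were there at the start and are not at the end; N6-N4 forms and breaks again on the way; N6-C7 breaks and forms again on the way.

The last side is reached, and the energies can be laid on one scale. We have joined these steps, which the data set holds as separate entries: one entry's product is the next entry's reactant, and its energies in the two entries agree within 0.05 kcal/mol. The numbers do not say that a molecule would take this road.

On that scale the calculation has the product of step 1 lying 28.9 kcal/mol below the starting molecules. What does it take to leave that product in either direction? The computed answer: the way on from the product of step 1, 49.1 kcal/mol to get over step 2's saddle point, is higher than the way back, 46.7 kcal/mol to get over step 1's. On the barriers: the largest barrier, 49.1 kcal/mol, is step 2's, and no rise to a later saddle point is larger: judged by electronic energy, step 2 is the slowest step of this chain. On the crest of the chain: no point of this chain lies higher than the saddle point of step 2, 20.2 kcal/mol above the starting molecules. The bookkeeping for that point: the product of step 1 lies 28.9 kcal/mol below the starting molecules; step 2's barrier is 49.1 kcal/mol; so its saddle point lies 20.2 kcal/mol above the starting molecules. On the last side: this chain ends 67.8 kcal/mol below the starting molecules.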